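The forecaster saw only the drawn structures, the list of bonds that change, and the level and medium of the calculation; no energy, no distance and no bond order was available to it. The starting material is `C=[C:7](C)[NH:1][NH:5][NH2:4]`, a chain of three nitrogen atoms attached through N1 to the alkene carbon C7, which also carries a methyl group. The products are `C=[C:7](C)[NH2:4]` and `[H]/[N:1]=[N:5]\[H]`. Reading the two sides against each other gives the bookkeeping. C7-N4 forms, N1-C7 breaks and N5-N4 breaks, so the carbon moves from one end of the nitrogen chain to the other, and N1 and N5 leave as a separate molecule. The four reacting atoms C7, N1, N5 and N4 form a ring of four atoms at the transition state.

From this array the forecaster reasoned that orbital overlap would be poor, and that the intrinsic barrier should therefore be high. Against this it reasoned that the nitrogen-nitrogen single bonds of the chain would be weak. It expected the new double bond between N1 and N5 to bring stabilisation. The forecaster thought that the alkene unit at C7 could delocalise charge at the migrating carbon, so that stretching N1-C7 should cost less. The lone pair on N4 was expected to attack C7 readily. Weighing these points, the forecaster concluded that the barrier should stay out of reach under mild conditions, yet should lie under that of an all-carbon shift of the same kind. For the geometry it expected N1-C7 to be stretched well beyond a single bond. It expected C7-N4 to be the longer of the two carbon-nitrogen contacts, since the new bond should trail the old one in a migration. The forecaster judged that bond making and bond breaking at C7 would be balanced, and it guessed a central transition state.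

The geometry comes first. In the starting minimum the optimised structure has an N1-C7 distance of 1.40 Å at the reactant end of the path, and the saddle point shows an N1-C7 distance of 1.84 Å at the transition state. For this breaking bond, the forecast of 1.95 Å for N1-C7 is 0.11 Å longer than the calculated value and counts as a hit. The contact on the other side of the carbon appears as a C7-N4 distance of 1.59 Å, on its way to a C7-N4 distance of 1.41 Å at the product end of the path. The blind forecast of 2.05 Å for C7-N4 at the transition state is 0.46 Å longer than the calculated value. The third bond of the ring starts from an N5-N4 distance of 1.41 Å at the reactant end of the path and reaches an N5-N4 distance of 1.50 Å at the transition state.

How far each bond has come is a matter of bond orders; bond orders are Wiberg bond orders in the IAO basis and charges are IAO charges, at B3LYP-D3(BJ)/def2-SVP. By this count, C7-N4 stands at 69% of its change in bond order at the transition state, and N1-C7 stands at 50% of its change in bond order. The guess that C7-N4 would be the longer contact and would trail N1-C7 does not hold: the new bond is the shorter and has come further. For the nitrogen-nitrogen bond, N5-N4 stands at 11% of its change in bond order. The remaining ring bond appears as N1-N5 with a bond order of 1.06. Across the set, on average the three forming and breaking bonds stand at 44% of their change in bond order, and the same analysis yields a synchronicity of 0.63 at the transition state. As to where the saddle point lies on the path, the blind forecast that the transition state would be central holds: the transition state is central.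

The charges locate the electrons during the shift. N1 carries -0.25 e on N1 at the reactant end of the path and -0.46 e on N1 at the transition state. N4 carries -0.47 e on N4 at the reactant end of the path and -0.18 e on N4 at the transition state.

There remains the energy, for which a convention is needed: what follows is electronic energy at M06-2X/def2-TZVP on geometries from B3LYP-D3(BJ)/def2-SVP in the gas phase wherever nothing else is named, with each barrier counted from the minimum at the reactant end of the path. The two ends of the path are separated by a reaction energy in electronic energy between the minima at the two ends of the path at M06-2X/def2-TZVP//B3LYP-D3(BJ)/def2-SVP in the gas phase that comes to -1.4 kcal/mol. Other functionals on the same structures give a barrier in electronic energy above the minimum at the reactant end of the path at B3LYP-D3(BJ)/def2-SVP in the gas phase that comes to 77.0 kcal/mol and a barrier in electronic energy above the minimum at the reactant end of the path at ωB97M-V/def2-TZVP//B3LYP-D3(BJ)/def2-SVP in the gas phase that comes to 73.6 kcal/mol. The climb to the four-membered array is a barrier in electronic energy above the minimum at the reactant end of the path at M06-2X/def2-TZVP//B3LYP-D3(BJ)/def2-SVP in the gas phase that comes to 75.0 kcal/mol. On this height, the blind forecast of 47.0 kcal/mol for the barrier in electronic energy above the minimum at the reactant end of the path at M06-2X/def2-TZVP//B3LYP-D3(BJ)/def2-SVP in the gas phase lies 28.0 kcal/mol under the calculated value.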